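The bonds to look for in `n1(-c2nc(-c3cc(ccc3)C#N)[c:1]c(N(C(C)=O)C[CH:5]=[CH2:9])n2)c(cc(C)n1)C>>N#Cc1cc(-c2[c:1]3c(N(C(=O)C)C[C@@H:5]3[CH2:9])nc(n2)-n2c(C)cc(C)n2)ccc1` are C5-C1 and C9-C5. C5-C1 forms, joining the radical carbon C1 of the six-membered ring to the inner alkene carbon C5 of the allyl group. C9-C5 becomes single, and in the product the unpaired electron sits on the methylene carbon C9. No bond is drawn as breaking.

The drawing shows an attack of an aryl radical on an allyl group that makes a five-membered ring.

Which groups stand around the reacting atoms? C1 lies in a ring with two nitrogens. One ring neighbour of C1 bears the cyanophenyl group, and the other bears the amide nitrogen. That nitrogen also carries the acetyl group and the allyl group. C1 and C5 are linked through that ring carbon, the nitrogen and the methylene group of the allyl chain. The dimethylpyrazolyl group stands on the ring carbon between the two ring nitrogens.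

How far apart are C5 and C1 in the transition structure, and how much has the alkene bond stretched there? The calculation yields C9-C5 measuring 1.32 Å in the path's first minimum. The optimised saddle point comes with C5-C1 at 2.30 Å in the transition structure and C9-C5 measuring 1.35 Å in the transition state. The product structure shows C5-C1 at 1.52 Å at the product end of the path and C9-C5 measuring 1.48 Å at the path's end.

How high does the barrier lie? Here the measure is gas-phase electronic energy, from the reactant-side minimum. Both geometries and energies stem from OrbMol v2, a neural network potential. The calculation finds a 1.7 kcal/mol barrier for this step. A single starting conformer stands behind the barrier.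

Where does the step finish? The computed result is a reaction energy of -35.0 kcal/mol, between the minima at either end. The potential approximates ωB97M-V/def2-TZVPD.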